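I start with what is drawn. The ethoxy member runs as `C/[N+:3]([CH2-:5])=[CH:7]/C.CCOC[C:4]#[CH:9]>>CCOC[C:4]1=[CH:9][C@H:7](C)[N:3](C)[CH2:5]1`. The acetoxymethyl member runs as `C/[N+:3]([CH2-:5])=[CH:7]/C.CC(=O)OCC[C:4]#[CH:9]>>CC(=O)OCC[C:4]1=[CH:9][C@@H:7](C)[N:3](C)[CH2:5]1`. The ylide `[CH2-:5]/[N+:3](C)=[CH:7]\C` is the same in both. C5 is a bare methylene end with the formal negative charge, and N3 has the formal positive charge. C7 carries a methyl group. On the alkyne, C9 carries hydrogen and C4 carries the chain. The varied group stands on C4, an atom that gains a bond. In the ethoxy member, C4 bears one methylene and then the ether oxygen. In the acetoxymethyl member, C4 bears two methylenes and then the ester oxygen. Two bonds form: C7-C9 and C5-C4. C7-N3 drops to a single bond, and C4-C9 drops from a triple to a double bond. The new ring holds N3, C5, C4, C9 and C7, five atoms.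

The forecaster reasoned that the ether oxygen would pull on the triple bond from close by and help the attack of the ylide. It reasoned that this oxygen would also interact with the positive iminium side of the ylide. The forecaster argued that the ester oxygen would lie one carbon further off, with a weaker pull on the triple bond. It judged that any approach of the ester carbonyl to the ylide would carry a conformational price. The forecaster expected the ethoxy member to have the lower barrier, and it guessed a figure for the gap.

I commit to the energies now. Here the level is ωB97M-V/def2-TZVP//B3LYP-D3(BJ)/def2-SVP in the gas phase, energies are told in electronic energy and a barrier is measured from the separated molecules, save where something else is named. Across the pair, the barrier in electronic energy above the separated molecules at ωB97M-V/def2-TZVP//B3LYP-D3(BJ)/def2-SVP in the gas phase of the ethoxy member lies 1.1 kcal/mol below that of the acetoxymethyl member. On the direction, the blind forecast that the ethoxy member would have the lower barrier holds: the barrier in electronic energy above the separated molecules at ωB97M-V/def2-TZVP//B3LYP-D3(BJ)/def2-SVP in the gas phase for the acetoxymethyl member, 1.0 kcal/mol, is higher than that for the ethoxy member, -0.1 kcal/mol. The blind forecast of 1.0 kcal/mol for the gap by which the ethoxy member would lie below the other, both barriers taken in electronic energy above the separated molecules at ωB97M-V/def2-TZVP//B3LYP-D3(BJ)/def2-SVP in the gas phase, came out 0.1 kcal/mol too small, which counts as a hit.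

Now I look at each transition state. The varied group stands on C4. I ask about C5-C4 next. C5-C4 at the transition state of the acetoxymethyl member, 2.49 Å, is shorter than that bond at the transition state of the ethoxy member, 2.53 Å. The other new bond is C7-C9. The bond orders are of Wiberg's kind, in the IAO basis, at B3LYP-D3(BJ)/def2-SVP. The two members are about the same in the C7-C9 distance, the share of its change in bond order that C7-C9 has made and the share of its change in bond order that C5-C4 has made, all at the transition state.

I take each member on its own. In the ethoxy member, C5-C4 at the transition state of the ethoxy member, 2.53 Å, is longer than C7-C9, 2.47 Å. C7-C9 and C5-C4 are about equally far along at the transition state of the ethoxy member. In the acetoxymethyl member, C7-C9 at the transition state of the acetoxymethyl member, 2.47 Å, and C5-C4, 2.49 Å, are about the same. At the transition state of the acetoxymethyl member, C5-C4 and C7-C9 are about equally far along. On the place of the saddle point along the path, the transition state is early in both members.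

I follow the step to the closed ring. The reaction energy in electronic energy between the separate, relaxed molecules of the two sides at ωB97M-V/def2-TZVP//B3LYP-D3(BJ)/def2-SVP in the gas phase for the acetoxymethyl member, -86.3 kcal/mol, and that for the ethoxy member, -86.4 kcal/mol, are about the same. One more pair of barriers remains to read. The barrier in electronic energy above the separated molecules at B3LYP-D3(BJ)/def2-SVP in the gas phase for the acetoxymethyl member, -3.0 kcal/mol, and that for the ethoxy member, -2.7 kcal/mol, are about the same.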